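Start with the substrate, `C/[N:9]=[C:8](\C(F)(F)F)[O:5][c:2]1cccc(C(F)F)c1`. C8 sits in the middle of it: it carries a trifluoromethyl group, a double bond to N9 and a single bond to O5. N9 carries a methyl group. O5 leads to C2, a carbon of the six-membered ring, and that ring has a difluoromethyl group meta to C2. Now the product, `C[N:9]([C:8](C(F)(F)F)=[O:5])[c:2]1cccc(C(F)F)c1`. C2 is bonded to N9, the methyl group is still on N9, and the trifluoromethyl group is still on C8. Comparing the two drawings, the ring has moved from oxygen to nitrogen: C2-O5 breaks and C2-N9 forms. O5-C8 rises to a double bond and C8-N9 drops to a single bond. As drawn, from left to right, this step is a Chapman rearrangement.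

For anyone who makes molecules, two plain questions come next. How high is the barrier for carrying the ring across, and how much energy separates the two ends of the step? A third question comes from the way such numbers are made: how far does the answer differ from one level of theory to another?

The saddle point and the minima on both sides were optimised at B3LYP-D3(BJ)/def2-SVP in the gas phase. Unless something else is named, barriers are counted from the reactant at its lowest located minimum and given in electronic energy, in the gas phase, at B3LYP-D3(BJ)/def2-SVP. For the passage of the ring from O5 to N9, the calculation finds a barrier of 43.8 kcal/mol at B3LYP-D3(BJ)/def2-SVP in the gas phase, in electronic energy, above the reactant at its lowest located minimum. The two ends of the step are separated by a -21.4 kcal/mol reaction energy at B3LYP-D3(BJ)/def2-SVP in the gas phase, in electronic energy, between the reactant and the product, each at its lowest located minimum.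

Two further levels remain, each a single-point energy on those optimised structures. Take M06-2X/6-31G(d) next. The saddle point there comes out with a barrier of 49.3 kcal/mol at M06-2X/6-31G(d)//B3LYP-D3(BJ)/def2-SVP in the gas phase, in electronic energy, above the reactant at its lowest located minimum. For the two ends, the single points give a -19.2 kcal/mol reaction energy at M06-2X/6-31G(d)//B3LYP-D3(BJ)/def2-SVP in the gas phase, in electronic energy, between the reactant and the product, each at its lowest located minimum. Set against B3LYP-D3(BJ)/def2-SVP, M06-2X/6-31G(d)//B3LYP-D3(BJ)/def2-SVP raises the barrier, counted from the reactant at its lowest located minimum, by 5.5 kcal/mol; both barriers are in electronic energy in the gas phase.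

That leaves ωB97M-V/def2-TZVP. Here the ring's passage comes with a barrier of 43.2 kcal/mol at ωB97M-V/def2-TZVP//B3LYP-D3(BJ)/def2-SVP in the gas phase, in electronic energy, above the reactant at its lowest located minimum. The two ends of the step stand at a -21.3 kcal/mol reaction energy at ωB97M-V/def2-TZVP//B3LYP-D3(BJ)/def2-SVP in the gas phase, in electronic energy, between the reactant and the product, each at its lowest located minimum. Set against B3LYP-D3(BJ)/def2-SVP, ωB97M-V/def2-TZVP//B3LYP-D3(BJ)/def2-SVP moves the barrier, counted from the reactant at its lowest located minimum, by 0.6 kcal/mol: the two values count as about the same; both barriers are in electronic energy in the gas phase.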